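`C[Si](C)(C)[C:1]1=[CH:7][C@@H:6](C)[O:4]1>>C[Si](C)(C)[C:1](/[CH:7]=[CH:6]/C)=[O:4]`

`C[Si](C)(C)C[C:1]1=[CH:7][C@H:6](C)[O:4]1>>C[Si](C)(C)C[C:1](/[CH:7]=[CH:6]/C)=[O:4]`

The two reactions drawn here belong to one class: read from left to right, each is a four-electron ring opening of a 2H-oxete.

What stays the same in both reactions is the ring and what happens to it. Each starting molecule is a four-membered ring of three carbons and one oxygen, running C1, C7, C6, O4 and back to C1. C1 and C7 are joined by a double bond, and C6 carries a methyl group and a hydrogen. In each reaction the ring bond O4-C6 breaks, and the ring opens at that point. O4-C1 rises to a double bond, C7-C6 rises to a double bond, and C1-C7 drops to a single bond. The one group that changes is the group on C1. In the trimethylsilyl member, silicon is bonded directly to C1. In the (trimethylsilyl)methyl member, a methylene carbon stands between C1 and that silicon. C1 is bonded to O4, an end of the breaking bond, and C1 is itself part of O4-C1 and C1-C7. Each product is an open chain with a carbonyl group at C1 and a trans double bond between C7 and C6, with the methyl group on C6. The group on C1 stays on the carbonyl carbon: through silicon in the trimethylsilyl member, through the methylene carbon in the (trimethylsilyl)methyl member.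

No lower barrier is named where the two lie within 1.0 kcal/mol; both members' barriers are counted from the reactant at its lowest located minimum; electronic energy and the gas phase apply to every barrier here; the energies at both levels rest on the geometries optimised at B3LYP-D3(BJ)/def2-SVP.

For the trimethylsilyl member the barrier at B3LYP/def2-SVP is 25.2 kcal/mol, for the (trimethylsilyl)methyl member it is 22.7 kcal/mol: the two lie 2.5 kcal/mol apart, and the (trimethylsilyl)methyl member has the lower barrier.

At B3LYP-D3(BJ)/def2-SVP, the trimethylsilyl member has a barrier of 24.7 kcal/mol and the (trimethylsilyl)methyl member one of 22.3 kcal/mol; the (trimethylsilyl)methyl member's is the lower by 2.4 kcal/mol.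

The barriers move by -0.5 kcal/mol for the trimethylsilyl member and by -0.4 kcal/mol for the (trimethylsilyl)methyl member between B3LYP/def2-SVP and B3LYP-D3(BJ)/def2-SVP: the gap (the (trimethylsilyl)methyl member's barrier less the trimethylsilyl member's) goes from -2.5 kcal/mol to -2.4 kcal/mol and so moves by 0.1 kcal/mol.

For the 368 pairs counted in this class, which 264 reactions make up, by size, the median move is 0.5 kcal/mol for a barrier and 0.2 kcal/mol for a gap, and eight gaps of ten move by 0.4 kcal/mol or less; the order that is called at B3LYP/def2-SVP, in 294 pairs, stands at B3LYP-D3(BJ)/def2-SVP in 290, is turned round in none and is too close to call in 4; this pair is one of those counted.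

Turning to a further pair of the class, take the gap at B3LYP/def2-SVP as the estimate of the gap at B3LYP-D3(BJ)/def2-SVP, usually to within 0.4 kcal/mol; against a gap's 0.2 kcal/mol, a barrier's own median move is 0.5 kcal/mol: twice as much or more; these numbers leave aside how near either level comes to the truth.

This pair's own move of the gap, 0.1 kcal/mol, lies within the 0.4 kcal/mol that covers eight cases of ten; the pair's order holds: the (trimethylsilyl)methyl member has the lower barrier at B3LYP/def2-SVP and at B3LYP-D3(BJ)/def2-SVP.

How often such an estimate holds was counted on some computed cases of the class; for further cases it may hold less often.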